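In `C[S:8]C(F)(F)F.N#Cc1ccc([C:6](=[O:7])[O:4][OH:3])cc1>>C[S@:8](C(F)(F)F)=[O:3].N#Cc1ccc([C:6]([OH:7])=[O:4])cc1`, S8-O3 and H3-O7 are the bonds to be made, and O3-H3 and O3-O4 are the bonds to be broken. As drawn, from left to right, this step is an oxidation of a sulfide or thiophene at sulfur by a peracid. The sulfide `C[S:8]C(F)(F)F` has S8 between two carbon groups: a methyl group and a trifluoromethyl group, whose carbon bears three fluorine atoms. S8 carries no oxygen and no hydrogen. The peracid `N#Cc1ccc([C:6](=[O:7])[O:4][OH:3])cc1` is built on a six-membered benzene ring with two groups para to each other: a cyano group and the peracid group. In the peracid group, C6 stands on the ring and bears O7 by a double bond and O4 by a single bond. O4 is joined to O3, and O3 carries H3. O7 bears no hydrogen. The reacting atoms are S8 of the sulfide and five atoms of the peracid group: C6, O7, O4, O3 and H3. The benzene ring, the cyano group, the methyl group and the trifluoromethyl group keep all their bonds. At sulfur, S8-O3 forms. O3 gives up both of its bonds in the peracid: O3-O4 breaks, and O3-H3 breaks. In the peracid group, H3-O7 forms. At C6, the two carbon-oxygen bonds exchange their orders: O4-C6 rises to a double bond, and C6-O7 drops to a single bond. The products are the sulfoxide `C[S@@:8](=[O:3])C(F)(F)F`, in which S8 bears a new double bond to O3 and is drawn with a defined configuration, and the carboxylic acid `N#Cc1ccc([C:6](=[O:4])[OH:7])cc1`, in which C6 bears O4 as its new carbonyl oxygen and O7 now carries the former H3. Both barriers count from the separated molecules, at B3LYP-D3(BJ)/def2-SVP, with geometries and harmonic frequencies of that level, as ideal gases at 298.15 K and 1 atm each; in this class two molecules meet at the saddle point. From electronic to Gibbs free energy a barrier adds three changes: zero-point energy, thermal enthalpy, and entropy times minus the temperature. The barrier goes from 10.2 kcal/mol in electronic energy to 20.7 kcal/mol in free energy: by +10.5 kcal/mol. The entropy term alone comes to +10.9 kcal/mol: at the saddle point two molecules move as one unit, and free motion has turned into vibration. 69 reactions of the class are counted: their median correction is +10.5 kcal/mol, and four of five run from +9.8 kcal/mol to +11.9 kcal/mol; here it lies inside that range. A margin of 1.4 kcal/mol around the electronic barrier plus 10.5 kcal/mol took in at least four in five of these reactions: keep it for a further reaction. 10.2 kcal/mol plus 10.5 kcal/mol makes 20.7 kcal/mol; computed: 20.7 kcal/mol; the gap, 0.0 kcal/mol, lies inside the margin.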